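The forecaster had the drawn structures, the bonds that change, the method and the medium in front of it. It had no energy, no optimised geometry and no bond order from the calculation. Everything it said had to come from the drawings.

What do the drawings give? Partner A is `C[C:2](F)=[C:1]=O`, which bears C1 and C2, and partner B is `[CH:8]1=[CH:4]CC1`, which bears C4 and C8. On paper the whole reaction is `C[C:2](F)=[C:1]=O.C1C[CH:8]=[CH:4]1>>C[C@@:2]1(F)[C:1](=O)[C@@H:4]2CC[C@H:8]12`. C1 carries the oxygen. C2 carries a methyl group and a fluorine. C4 and C8 are the two doubly bonded carbons of a four-membered ring. Two new bonds are needed, C1-C4 and C2-C8, and with them a second four-membered ring is fused onto the one already there. C2-C1 drops to a single bond. C4-C8 drops to a single bond as well.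

From that starting point the forecaster reasoned that the two new bonds would not grow evenly. It thought that the oxygen-bearing carbon should be the one that attacks the ring double bond, and that the link from the substituted carbon would trail. One contact was therefore expected to be short at the top of the climb, and the other was expected to be still long. For the energy, the forecaster argued that the fluorine and the methyl group should make the addition easier. It reasoned that the four-membered ring alkene should also be willing to add, but that the missing donor groups on it would keep the climb from being small. As to where the top of the climb sits, the forecaster judged that one advanced bond and one hardly started bond would average out to a central position.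

Now to the computed result, starting with geometry. The optimised saddle point has a single imaginary frequency of 292i cm-1, and the path runs in one stage. The contact at the oxygen-bearing carbon comes out as C1-C4 at 1.81 Å at the transition state. On this distance, the forecast of 2.10 Å for C1-C4 is 0.29 Å longer than the calculated value. At the finished ring the same bond appears as C1-C4 at 1.53 Å at the product end of the path. The other contact is found as C2-C8 at 2.85 Å at the transition state. The forecast of 2.80 Å for C2-C8 is 0.05 Å shorter than the calculated value and counts as a hit. This bond ends up as C2-C8 at 1.55 Å at the product end of the path.

A length alone does not tell how much bonding there is. One convention is needed here: bond orders are Wiberg bond orders in the IAO basis and charges are IAO charges, at B3LYP-D3(BJ)/def2-SVP. The saddle point shows C1-C4 with a bond order of 0.53 at the transition state and C2-C8 with a bond order of 0.16. The two old double bonds have moved too, with C2-C1 with a bond order of 1.43 and C4-C8 with a bond order of 1.34. The motion along the imaginary mode can be split between the two contacts: of the stretching of the two forming bonds in the imaginary mode, C1-C4 makes up 97%. Electrons move between the molecules as well, and partner B has given up 0.26 e of charge at the transition state.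

How high is the climb? A word on bookkeeping: unless something else is named, an energy here is an electronic energy at B3LYP-D3(BJ)/def2-TZVP on geometries from B3LYP-D3(BJ)/def2-SVP in the gas phase, and a barrier is counted from the separated molecules. The product side lies at a reaction energy of -40.3 kcal/mol in electronic energy between the separate, relaxed molecules of the two sides at B3LYP-D3(BJ)/def2-TZVP//B3LYP-D3(BJ)/def2-SVP in the gas phase. For the top of the path the calculation finds a barrier of 12.2 kcal/mol in electronic energy above the separated molecules at B3LYP-D3(BJ)/def2-TZVP//B3LYP-D3(BJ)/def2-SVP in the gas phase. Set against that number, the blind forecast of 20.0 kcal/mol for the barrier in electronic energy above the separated molecules at B3LYP-D3(BJ)/def2-TZVP//B3LYP-D3(BJ)/def2-SVP in the gas phase lies 7.8 kcal/mol over the calculated value.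

That leaves the place of the saddle point along the way from starting materials to the fused ring. Counted in bond order, C1-C4 has made 55% of its change in bond order at the transition state, while C2-C8 has made 16% of its change in bond order. Across both contacts, on average the two forming bonds stand at 36% of their change in bond order. As for the position, the blind forecast that the transition state would be central does not hold: the saddle point is early. With the geometries unchanged, a better level, ωB97M-V/def2-TZVP, gives this step a reaction energy of -47.7 kcal/mol.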